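`CCO/[C:9]([C:7](CC)=[O:1])=[C:3](\C)[O:2][C:8](C)=O>>CCO/[C:9](=[C:7](\CC)[O:1][C:8](C)=O)[C:3](C)=[O:2]`

`CC[C:7](=[O:1])/[C:9](F)=[C:3](/C)[O:2][C:8](C)=O>>CC/[C:7]([O:1][C:8](C)=O)=[C:9](\F)[C:3](C)=[O:2]`

As drawn, from left to right, either reaction is a 1,5-shift of an acyl group between the two oxygens of an enol ester of a 1,3-dicarbonyl compound.

Common to the ethoxy member and the fluoro member is the reacting skeleton. In each reactant C9 links C7 and C3. C7 carries an ethyl group and the ketone oxygen O1. C3 carries a methyl group and O2, and O2 bears an acetyl group through its carbonyl carbon C8. In the same step, the new bond O1-C8 forms and O2-C8 breaks, and the acetyl group passes from O2 to O1. As drawn, C3-O2 rises to a double bond, O1-C7 drops to a single bond, C9-C3 drops to a single bond, and C7-C9 rises to a double bond. The one group that differs stands on C9: an ethoxy group, attached through its oxygen, in the ethoxy member, and a fluorine atom in the fluoro member. C9 belongs to neither the bond that forms nor the bond that breaks; it is bonded to C7 and C3, each of which bears one of the two oxygens exchanging the acetyl group. Each product is again an enol ester, with the acetyl group on O1, C7 as the enol carbon bearing the ethyl group, and C3 as a methyl ketone.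

Electronic energy and the level B3LYP-D3(BJ)/def2-SVP apply to every barrier here; each structure is the one optimised in the gas phase, with the solvent model added by a single-point calculation; for either member a barrier is the height above the reactant at its lowest located minimum; two barriers that lie 1.0 kcal/mol or less apart count as too close to call. For the ethoxy member the barrier in the gas phase is 14.0 kcal/mol, for the fluoro member it is 15.8 kcal/mol, a gap of 1.8 kcal/mol with the ethoxy member as the lower. In a conductor-like polarizable continuum model of acetonitrile the barrier is 14.4 kcal/mol for the ethoxy member and 16.1 kcal/mol for the fluoro member; the ethoxy member's is the lower by 1.7 kcal/mol. Going from the gas phase to the conductor-like model of acetonitrile, the barrier of the ethoxy member moves by +0.4 kcal/mol, that of the fluoro member by +0.3 kcal/mol; taken as the fluoro member's barrier less the ethoxy member's, the gap is +1.8 kcal/mol in the gas phase and +1.7 kcal/mol in the conductor-like model of acetonitrile, a move of 0.1 kcal/mol. Across 311 counted pairs of 235 reactions in this class, by size, the median move is 0.5 kcal/mol for a barrier and 0.3 kcal/mol for a gap, and eight gaps of ten move by 0.8 kcal/mol or less; of the 175 pairs whose gap is called in the gas phase, the order in the conductor-like model of acetonitrile is the same in 149, the reverse in none and too close to call in 26; this pair is one of those counted. Should a further pair of this class come up, the estimate of the gap in the conductor-like model of acetonitrile is the gap in the gas phase, to within 0.8 kcal/mol in eight cases of ten; the barriers themselves move somewhat further: 0.5 kcal/mol in the median against 0.3 kcal/mol, less than twice as far; the 0.8 kcal/mol comes from the spread of the gaps' moves and says nothing of the error of the continuum model. With 0.1 kcal/mol, the move of this pair's gap lies within the allowance of 0.8 kcal/mol; the ethoxy member has the lower barrier in the gas phase and in the conductor-like model of acetonitrile alike: the order holds.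

How often such an estimate holds was counted on some computed cases of the class; for further cases it may hold less often.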